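`O=[N+]([O-])c1ccc([C:5]#[N+:7][N-:2][C:9](c2ccccc2)=[O:6])cc1`

The structures as drawn carry a para-nitrophenyl group on C5 and an unsubstituted phenyl group on C9: `O=[N+]([O-])c1ccc([C:5]#[N+:7][N-:2][C:9](c2ccccc2)=[O:6])cc1>>O=[N+]([O-])c1ccc(-[c:5]2[o:6][c:9](-c3ccccc3)[n:2][n:7]2)cc1`. The step drawn here, read from left to right, is a ring closure of an N-acyl nitrile imine to a 1,3,4-oxadiazole.

The reactant is an open chain of five labelled atoms, C5, N7, N2, C9 and O6, and none of them bears a hydrogen. At one end of the chain, C5 is joined to its aryl ring by a single bond and to N7 by a triple bond. N7 carries a formal positive charge and has two neighbours, C5 and N2. N2 carries a formal negative charge and also has two neighbours, N7 and C9. C9 is the carbon of a benzoyl group: it holds the phenyl ring, N2 and a double bond to O6. O6 stands at the other end of the chain, with C9 as its sole neighbour. The nitro group carries formal charges of its own, and its bonds are the same on both sides of the arrow.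

The two ends of the chain, C5 and O6, are the atoms that must meet: the C5-O6 bond forms, and no bond breaks. In a Kekulé drawing of the product, C5-N7 is a double bond in place of the triple bond. N2-C9 rises to a double bond. C9-O6 drops to a single bond. What is new in the product is a five-membered ring closed by the C5-O6 bond, with O6 joining C5 and C9, and the formal charges on N7 and N2 are absent.

B3LYP-D3(BJ)/def2-SVP, gas phase, for energies, geometries and harmonic frequencies alike; in this class one molecule passes through the saddle point, and both barriers count from the reactant at its lowest located minimum. The energy that vibrations keep at absolute zero, the zero-point energy, differs between starting point and saddle point: that difference is added. 6.1 kcal/mol in electronic energy, 5.7 kcal/mol with zero-point energy: a correction of -0.4 kcal/mol. Four in five of 97 counted reactions of the class show a correction from -0.5 kcal/mol to -0.3 kcal/mol, median -0.4 kcal/mol. For a further reaction of the class: its electronic barrier less 0.4 kcal/mol, margin 0.1 kcal/mol: enough in at least four of five counted reactions. Here: 5.7 kcal/mol with the median correction, 5.7 kcal/mol by the calculation: 0.0 kcal/mol apart, inside the margin.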